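`N#CC[C:8]#[N+:3][S-:6].C[C:1](C)=[CH:4]c1ncco1>>C[C:1]1(C)[C:8](CC#N)=[N:3][S:6][C@@H:4]1c1ncco1`

`FC(F)[C:8]#[N+:3][S-:6].C[C:1](C)=[CH:4]c1ncco1>>C[C:1]1(C)[C:8](C(F)F)=[N:3][S:6][C@@H:4]1c1ncco1`

The pair shown is made of two reactions of a single class: each time, from left to right as drawn, a 1,3-dipolar cycloaddition of a nitrile sulfide to an alkene.

Same in both members: the alkene on the left-hand side. C1 carries two methyl groups; C4 carries one hydrogen and an oxazole ring, attached through the ring carbon between the ring nitrogen and the ring oxygen. Beside the alkene stands the nitrile sulfide, an open chain C8, N3, S6, with a formal plus charge on N3 and a formal minus charge on S6.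

The right-hand side of each member is a single molecule containing a new five-membered ring. The ring runs C1, C8, N3, S6, C4 and back to C1. Two bonds are new on this side: C8-C1 forms, joining the nitrile carbon to the alkene carbon with the two methyl groups, and S6-C4 forms, joining the sulfur to the alkene carbon with the oxazole ring. Neither atom pair loses its connection elsewhere: C8-N3 is drawn triple on the left-hand side and double on the right-hand side, and C1-C4 drops to a single bond. The formal charges are gone from the right-hand side.

The one group that changes stands on C8, an atom whose bonds change, and it stands there on both sides. In the cyanomethyl member, C8 is bonded to a methylene carbon that bears the cyano group. In the difluoromethyl member, C8 is bonded to a carbon that bears two fluorines and one hydrogen.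

Lower means more negative or less positive, and a lower member is named only where the two differ by more than 1.0 kcal/mol; right-hand side less left-hand side, taken between the separate, relaxed molecules of the two sides: that is either member's reaction energy; the reaction energies compared are electronic ones, for the gas phase; structures are not part of the comparison: reactants and products are those optimised at B3LYP-D3(BJ)/def2-SVP for both levels.

For the reaction energy at B3LYP-D3(BJ)/def2-SVP the calculation returns -43.9 kcal/mol for the cyanomethyl member and -46.5 kcal/mol for the difluoromethyl member, so that the difluoromethyl member lies 2.6 kcal/mol lower.

The cyanomethyl member has a reaction energy of -40.8 kcal/mol at B3LYP-D3(BJ)/def2-TZVP, the difluoromethyl member one of -41.7 kcal/mol; with a difference of 0.9 kcal/mol no lower member is named.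

The difference, the difluoromethyl member's reaction energy less the cyanomethyl member's, is itself a reaction energy: that of a formal exchange, the difluoromethyl member's reaction run forwards and the cyanomethyl member's run backwards.

As the level changes, the cyanomethyl member's reaction energy shifts by +3.1 kcal/mol, the difluoromethyl member's by +4.8 kcal/mol: the difference goes from -2.6 kcal/mol to -0.9 kcal/mol, a change of 1.7 kcal/mol.

For 1,143 counted pairs from 638 reactions of the class, by size, reaction energies shift by 3.6 kcal/mol in the median and differences change by 0.5 kcal/mol; eight in ten differences change by no more than 1.1 kcal/mol; a lower member can be named at B3LYP-D3(BJ)/def2-SVP in 887 pairs: at B3LYP-D3(BJ)/def2-TZVP the same member is lower in 827, the other in none, and the call is too close in 60; this pair was itself counted for the class.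

For one more pair from the class, the difference at B3LYP-D3(BJ)/def2-SVP is kept as the estimate at B3LYP-D3(BJ)/def2-TZVP, with 1.1 kcal/mol either way covering eight cases out of ten; of the 887 ranked pairs the ranking survives in 827; for a single reaction energy the median shift is 3.6 kcal/mol: at least twice a difference's 0.5 kcal/mol; what is measured is the change of level, not the error of either level.

This pair: a change of 1.7 kcal/mol in the difference, outside the 1.1 kcal/mol that covers eight pairs in ten; and a ranking is possible at B3LYP-D3(BJ)/def2-SVP (the difluoromethyl member lower) but not at B3LYP-D3(BJ)/def2-TZVP.

How often such an estimate holds was counted on some computed cases of the class; for further cases it may hold less often.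

With the geometries unchanged, a better level, ωB97M-V/def2-TZVP, gives reaction energies of -54.2 kcal/mol for the cyanomethyl member and -56.3 kcal/mol for the difluoromethyl member. By those values the difluoromethyl member has the lower reaction energy.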